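Read from the drawing of `C=[C:4](N[C:9](N)=[O:6])[C:5](C)=O>>C=[C:4]1N[C:9]1(N)[O:6][C:5](C)=O`, C4 carries a methylene end, the nitrogen of a urea unit and the acetyl carbon C5. Sorted by what happens to the bonds, this step stands with steps that start from one molecule, from two public data sets, recomputed alike, in which likewise a carbon-carbon bond forms, a carbon-oxygen bond forms, a carbon-carbon bond breaks and a carbon-oxygen double bond becomes a single bond. Of a structure only the changing bonds, and which of them have an atom in common, decide on membership; 10 non-hydrogen atoms is the largest member's size. The nitrogen on C4 also holds C9, the carbonyl carbon of the urea unit, and C9 bears an amino group and the double-bonded oxygen O6. C5 is the carbonyl carbon of the acetyl group, with a methyl group and a double-bonded oxygen of its own. Four atoms react: C4, C5, C9 and O6. C5-C4 breaks, which detaches the acetyl carbon from the chain. C5-O6 forms and joins that carbon to the urea oxygen. C9-C4 forms and joins two atoms already linked through the nitrogen, and C9-O6 drops to a single bond. At the saddle point the reacting atoms form a ring of four atoms, made up of C4, C9, O6 and C5. What is new in the product is a ring of three atoms, closed by C4, C9 and the nitrogen. C4 now bears C9 in place of C5, C9 bears the amino group and O6, and the acetyl group sits on O6 as an ester. On geometries from B3LYP-D3(BJ)/def2-SVP throughout: electronic energies in the gas phase, with barriers from the minimum at the reactant end of the path. From B3LYP-D3(BJ)/def2-SVP to ωB97M-V/def2-TZVP this step's barrier goes from 92.5 kcal/mol to 89.8 kcal/mol: by -2.7 kcal/mol. The class's own record, 119 steps computed alike: a median move of -0.3 kcal/mol, eight of ten from -3.0 kcal/mol to +3.2 kcal/mol: this step lies inside that span. In the median the class hardly moves, by -0.3 kcal/mol: what matters is the allowance; take the barrier at B3LYP-D3(BJ)/def2-SVP of a next step computed alike and add the median of its class; the barrier at ωB97M-V/def2-TZVP should lie within 3.5 kcal/mol of that: it held in eight of ten or more of these steps. With nothing added this step's barriers at B3LYP-D3(BJ)/def2-SVP and at ωB97M-V/def2-TZVP lie 2.7 kcal/mol apart; the class's median added gives a sum of 92.2 kcal/mol, 2.4 kcal/mol away: within the allowance. This step is one of the 119 steps counted.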